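In the reaction `Cl[Si:1]Cl.Fc1ccc([SiH3:6])cc1>>Fc1ccc([SiH2:6][SiH:1](Cl)Cl)cc1`, two bonds have to be made and one broken: Si1-Si6 forms, Si1-H6 forms, and Si6-H6 breaks. As drawn, from left to right, this step is an insertion of a silylene into the Si-H bond of a hydrosilane.

The structures as drawn say this much. On the left, Si1 carries two chlorine atoms and nothing else. Si6 carries three hydrogen atoms, H6 among them, and a benzene ring with a fluorine atom on the ring carbon opposite. On the right, Si1 carries four bonds: two to chlorine, one to the former H6 and one to Si6. Both new bonds end at Si1, and the ring and its fluorine atom stand unchanged in the product.

The saddle point for this step and the minima on both sides were optimised at B3LYP-D3(BJ)/def2-SVP, in gas phase. Every other level in this discussion is a single point on those structures. How high is the barrier at the geometry's own level? What does each of the other levels give for this one saddle point? How far apart do the numbers lie? The case is confined to these questions, and it passes no judgement on which number is right.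

Energies are given in electronic energy at B3LYP-D3(BJ)/def2-SVP in the gas phase and a barrier is counted from the separated molecules, unless something else is named. The geometry's own level yields a 15.5 kcal/mol barrier in electronic energy above the separated molecules at B3LYP-D3(BJ)/def2-SVP in the gas phase. Two single points share that level's functional name, and the first of them carries a 21.1 kcal/mol barrier in electronic energy above the separated molecules at B3LYP/def2-SVP//B3LYP-D3(BJ)/def2-SVP in the gas phase. The second of them carries a 15.8 kcal/mol barrier in electronic energy above the separated molecules at B3LYP-D3(BJ)/6-31G(d)//B3LYP-D3(BJ)/def2-SVP in the gas phase. A different functional name comes next, with a 15.2 kcal/mol barrier in electronic energy above the separated molecules at M06-2X/6-311+G(d,p)//B3LYP-D3(BJ)/def2-SVP in the gas phase. The remaining two levels share one functional name and differ in basis set. One of them carries a 15.4 kcal/mol barrier in electronic energy above the separated molecules at ωB97X-D/def2-SVP//B3LYP-D3(BJ)/def2-SVP in the gas phase. The other carries a 14.0 kcal/mol barrier in electronic energy above the separated molecules at ωB97X-D/def2-TZVP//B3LYP-D3(BJ)/def2-SVP in the gas phase.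

What of the two ends of the step? The geometry's own level yields a reaction energy that comes to -35.2 kcal/mol in electronic energy between the separate, relaxed molecules of the two sides at B3LYP-D3(BJ)/def2-SVP in the gas phase. In the same sequence of levels, the first single point carries a reaction energy that comes to -28.9 kcal/mol in electronic energy between the separate, relaxed molecules of the two sides at B3LYP/def2-SVP//B3LYP-D3(BJ)/def2-SVP in the gas phase. The second carries a reaction energy that comes to -35.1 kcal/mol in electronic energy between the separate, relaxed molecules of the two sides at B3LYP-D3(BJ)/6-31G(d)//B3LYP-D3(BJ)/def2-SVP in the gas phase. The third carries a reaction energy that comes to -34.4 kcal/mol in electronic energy between the separate, relaxed molecules of the two sides at M06-2X/6-311+G(d,p)//B3LYP-D3(BJ)/def2-SVP in the gas phase. The fourth carries a reaction energy that comes to -37.0 kcal/mol in electronic energy between the separate, relaxed molecules of the two sides at ωB97X-D/def2-SVP//B3LYP-D3(BJ)/def2-SVP in the gas phase. The fifth carries a reaction energy that comes to -36.2 kcal/mol in electronic energy between the separate, relaxed molecules of the two sides at ωB97X-D/def2-TZVP//B3LYP-D3(BJ)/def2-SVP in the gas phase.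

How large is each difference in the barrier, taken against the geometry's own level? The five single points stand here in the same sequence. For the first, going from B3LYP-D3(BJ)/def2-SVP to B3LYP/def2-SVP//B3LYP-D3(BJ)/def2-SVP, in electronic energy in the gas phase, raises the barrier, counted from the separated molecules, by 5.6 kcal/mol. For the second, going from B3LYP-D3(BJ)/def2-SVP to B3LYP-D3(BJ)/6-31G(d)//B3LYP-D3(BJ)/def2-SVP, in electronic energy in the gas phase, moves the barrier, counted from the separated molecules, by 0.3 kcal/mol: the two values count as about the same. For the third, going from B3LYP-D3(BJ)/def2-SVP to M06-2X/6-311+G(d,p)//B3LYP-D3(BJ)/def2-SVP, in electronic energy in the gas phase, moves the barrier, counted from the separated molecules, by 0.3 kcal/mol: the two values count as about the same. For the fourth, going from B3LYP-D3(BJ)/def2-SVP to ωB97X-D/def2-SVP//B3LYP-D3(BJ)/def2-SVP, in electronic energy in the gas phase, moves the barrier, counted from the separated molecules, by 0.1 kcal/mol: the two values count as about the same. For the fifth, going from B3LYP-D3(BJ)/def2-SVP to ωB97X-D/def2-TZVP//B3LYP-D3(BJ)/def2-SVP, in electronic energy in the gas phase, lowers the barrier, counted from the separated molecules, by 1.5 kcal/mol.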